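In `CC[C-:5]([CH:9]=[CH2:8])[N+:1]#[C:4]C>>CC[C:5]1=[CH:9][CH2:8][C:4](C)=[N:1]1`, the one bond to be made is C4-C8 and no bond is drawn as broken, while C9-C8 drops to a single bond and C5-C9 rises to a double bond. The reactant is an open chain, neutral overall, with a formal negative charge on C5 and a formal positive charge on N1. N1 is joined to C5 by a single bond and to C4 by a triple bond. C5 carries an ethyl group and a vinyl group, whose inner carbon is C9 and whose methylene end is C8. C4, at the other end of the chain, carries a methyl group. The product is a neutral ring of five atoms that contains N1. The new bond closes this ring, and C8, now a ring methylene, links C9 to C4. The triple bond at nitrogen has become a double bond, and the formal charges on C5 and N1 are gone.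

This reaction's class has a card (the numbers of one class's reactions, counted together), which rests on 42 reactions of our own computing; each is, as drawn, a 1,5-electrocyclisation of a C-vinyl nitrile ylide; these reactions all start from a C-vinyl nitrile ylide with methyl on the nitrile carbon and a second group on the carbanion carbon. The setting: electronic energy, ωB97M-V/def2-TZVP//B3LYP-D3(BJ)/def2-SVP, the gas phase; a barrier is measured from the minimum at the reactant end of the path. The card's barriers have a median of 8.9 kcal/mol; eight of ten lie between 7.8 kcal/mol and 9.3 kcal/mol. With each member left out in turn, the median of the others misses its barrier by 0.4 kcal/mol on the mean and comes within two kcal/mol for 98% of them. Made without this reaction, the estimate is 8.9 kcal/mol. The calculation on this reaction itself puts the barrier at 9.0 kcal/mol. Among the card's barriers this one lies inside the span that holds eight of ten. At 0.1 kcal/mol too low, the estimate's miss is smaller than the card's mean error of 0.4 kcal/mol. At the saddle point, eight of ten of the card's reactions show C4-C8 at 2.41 Å to 2.47 Å; estimate 2.43 Å, calculation 2.45 Å.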